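The groups at the reacting atoms can be read off the structures in `Clc1ccc([C:9]#[N+:6][S-:1])cc1.CCO[C:5]#[CH:4]>>CCO[c:5]1[s:1][n:6][c:9](-c2ccc(Cl)cc2)[cH:4]1`. As drawn, from left to right, this step is a 1,3-dipolar cycloaddition of a nitrile sulfide to an alkyne. In `Clc1ccc([C:9]#[N+:6][S-:1])cc1` a three-atom chain runs C9, N6, S1. C9 carries a phenyl ring with a chlorine para to the point of attachment, and a triple bond joins C9 to N6. N6 bears a formal positive charge and S1, at the other end of the chain, a formal negative charge; S1 carries no further substituent. In `CCO[C:5]#[CH:4]` a triple bond joins C4 and C5. C4 is the terminal alkyne carbon and bears one hydrogen, while C5 bears an ethoxy group, whose oxygen stands directly on this reacting carbon. The chlorine and the ethyl part of the ethoxy group lie outside the set of atoms whose bonds change. Two new bonds form, both between the two molecules: C9-C4 joins the aryl-bearing end of the chain to the hydrogen-bearing alkyne carbon, and S1-C5 joins the sulfur end to the ethoxy-bearing carbon. No bond breaks as drawn, and the sulfur-nitrogen link stays in place. C9-N6 and C4-C5, each drawn as a triple bond in the reactants, become bonds of the new ring. Both reactants enter whole, and no atom leaves. What is new in `CCO[c:5]1[s:1][n:6][c:9](-c2ccc(Cl)cc2)[cH:4]1` is a five-membered ring with sulfur and nitrogen adjacent; the formal charges are gone, and the ethoxy group and the chlorophenyl ring now stand on this ring as substituents, on the two carbons flanking C4, which keeps its hydrogen. Geometries from B3LYP-D3(BJ)/def2-SVP; on them electronic energies in the gas phase, barriers from the separated molecules. This step's barrier reads 11.3 kcal/mol at M06-2X/def2-TZVP and 10.3 kcal/mol at ωB97M-V/def2-TZVP, a move by -1.0 kcal/mol. Eight of ten of the 298 steps of its class computed alike show a move between -2.5 kcal/mol and -1.2 kcal/mol, with a median of -1.8 kcal/mol: this step lies over the upper end of that span. In eight of ten or more of these steps the class's median, added to the barrier at M06-2X/def2-TZVP, gave the barrier at ωB97M-V/def2-TZVP to within 0.7 kcal/mol: on a next step of the class computed alike allow for that much. Held against this step: the sum, 9.5 kcal/mol, lies 0.8 kcal/mol from the barrier at ωB97M-V/def2-TZVP, 10.3 kcal/mol: outside the allowance.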